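The forecaster's first thought on seeing the structures went to the two protons that change partners: `C1C[C@H]2C(CCC[C@]2(C)[C@@H](CC[C@@H](C[C@:2](OCC(F)(F)F)([NH2+:7]CCC)[O-:8])C)/C1=C/c1ccc(C)cc1)(C)C.c1cc[nH:5][c:6](=[O:11])c1>>C(O[C@:2]([NH:7]CCC)(C[C@@H](C)CC[C@H]1/C(=C/c2ccc(cc2)C)CC[C@@H]2[C@]1(C)CCCC2(C)C)[OH:8])C(F)(F)F.[n:5]1[c:6]([OH:11])cccc1`. What happens here is a proton relay by way of 2-pyridone that turns a zwitterionic tetrahedral adduct into the neutral one. In the reactants, N7 carries a positive charge and O8 a negative one. Both are bonded to C2, which also bears the trifluoroethoxy group and a methylene group that opens a long carbon chain. N7 carries a propyl group. The pyridone has a ring of six atoms, with H5 bonded to N5 and O11 double bonded to C6. In the products, O8-H5 and H7-O11 are new bonds, while N7-H7 and N5-H5 are lost.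

The forecaster assumed that the pyridone would bridge both ends of the adduct. It reasoned that the separated charges on nearby atoms would be poorly supported in the gas phase. It expected the trifluoroethoxy group on C2 to temper the basicity of O8 and to strengthen the acidity of the ammonium proton. The forecaster judged that O8 should remain a very strong base. It also judged that the ammonium at N7 should be a good acid. The forecaster inferred its barrier figure from that pairing of strong base and good acid. It reasoned that O8 was the driving force, so H5 should move first. N5-H5 was expected to be stretched beyond its normal length at the transition state. The forecaster argued that O11 would become a good base only once N5 had lost its proton and negative charge had built up on the pyridone. H7 should therefore remain closer to N7, and H7-O11 should be a compressed contact.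

Both geometries and energies come from OrbMol v2 (a neural network potential). Numbers mean gas-phase electronic energy, measured from the path's first minimum; at the start of the path the molecules lie together as a single complex. Across the step, the calculation yields a reaction energy that comes to -3.1 kcal/mol from one end of the path to the other, the products lying together as one complex. The saddle point itself gives a barrier that comes to 4.3 kcal/mol. The blind forecast of 2.5 kcal/mol for the barrier ended up 1.8 kcal/mol too low. One arrangement and conformer of the partners was followed, and a lower one may exist.

The bonds come next. GFN2-xTB supplied the bond orders, of Wiberg's kind. For H5, the saddle point has O8-H5 with a bond order of 0.49 in the transition state and N5-H5 with a bond order of 0.37. For H7, it has N7-H7 with a bond order of 0.69 and H7-O11 with a bond order of 0.19. The two carbon-oxygen bonds appear as C2-O8 with a bond order of 1.12 and O11-C6 with a bond order of 1.38.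

The distances complete the picture, beginning with H5. The reactant side has N5-H5 measuring 1.05 Å in the path's first minimum. The optimised saddle point has an N5-H5 distance of 1.34 Å at the transition state. The forecast of 1.20 Å for N5-H5 ended up 0.14 Å too short. On the oxygen side of H5, the saddle point shows O8-H5 measuring 1.16 Å at the saddle point, and the product side shows O8-H5 measuring 0.99 Å at the product end. Proton H7 is the remaining question. The reactant side has N7-H7 measuring 1.04 Å at the reactant end, and the saddle point has N7-H7 measuring 1.10 Å at the transition state. The product side shows H7-O11 at 1.00 Å in the path's last minimum. The saddle point, for the same pair of atoms, has H7-O11 at 1.49 Å at the saddle point. The forecast of 1.50 Å for H7-O11 was 0.01 Å too long. The potential was built to copy ωB97M-V/def2-TZVPD. To match DFT on like steps, the energy of the saddle point was lowered by three tenths of a kcal/mol. Zero-point energy is missing from the electronic energies, while a hydrogen moves in this step.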